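Question: for the ring closure `C[c:4]1[nH][c:5](N)[n:2][c:3]1N>>C[C:4]12N[C:5]1(N)[N:2]=[C:3]2N`, how high is the barrier, and how does that number move when the same structures are evaluated at other levels?

Answer. The reactant `C[c:4]1[nH][c:5](N)[n:2][c:3]1N` is a five-membered ring made of three carbons and two nitrogens. C4 bears the methyl group and is bonded to the ring nitrogen that carries a hydrogen. C5 bears an amino group and lies between that same nitrogen and N2. C3 bears the second amino group and links N2 to C4. In the product `C[C:4]12N[C:5]1(N)[N:2]=[C:3]2N` the C5-C4 bond forms across the ring, so C4, C5 and the nitrogen that carries the hydrogen now make up a small ring fused to the remaining one. In the product as drawn, C3-C4 is a single bond, C3-N2 a double bond and C5-N2 a single bond. Both C4 and C5 end with four single bonds each. At the saddle point C4 and C5 form a ring of three atoms with the nitrogen that carries the hydrogen, while the reacting atoms C4, C3, N2 and C5 form the larger ring fused to it.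

The saddle point and the minima on both sides were optimised at B3LYP-D3(BJ)/def2-SVP; every other level is a single point on those structures. A convention is needed before any energy is named: unless something else is named, an energy here is an electronic energy at B3LYP-D3(BJ)/def2-SVP in the gas phase, and a barrier is counted from the minimum at the reactant end of the path.

How high is the climb at the level of the geometries, and where does the product end of the path lie? The calculation finds a barrier in electronic energy above the minimum at the reactant end of the path at B3LYP-D3(BJ)/def2-SVP in the gas phase that comes to 81.5 kcal/mol. For the product end it gives a reaction energy in electronic energy between the minima at the two ends of the path at B3LYP-D3(BJ)/def2-SVP in the gas phase that comes to 73.1 kcal/mol.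

What does the dispersion term contribute? Here, at B3LYP-D3(BJ)/def2-SVP, in electronic energy, the D3(BJ) dispersion term moves the barrier, counted from the minimum at the reactant end of the path, by 0.3 kcal/mol, which counts as about the same.

What happens on passing to the next level in the series? In this case going from B3LYP-D3(BJ)/def2-SVP to M06-2X/def2-TZVP//B3LYP-D3(BJ)/def2-SVP, in electronic energy in the gas phase, lowers the barrier, counted from the minimum at the reactant end of the path, by 3.4 kcal/mol. The accompanying result for the two ends is a reaction energy in electronic energy between the minima at the two ends of the path at M06-2X/def2-TZVP//B3LYP-D3(BJ)/def2-SVP in the gas phase that comes to 68.0 kcal/mol.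

And at the remaining level? There, going from B3LYP-D3(BJ)/def2-SVP to ωB97M-V/def2-TZVP//B3LYP-D3(BJ)/def2-SVP, in electronic energy in the gas phase, lowers the barrier, counted from the minimum at the reactant end of the path, by 3.9 kcal/mol. Between the two minima this comes with a reaction energy in electronic energy between the minima at the two ends of the path at ωB97M-V/def2-TZVP//B3LYP-D3(BJ)/def2-SVP in the gas phase that comes to 66.7 kcal/mol.

Set side by side, keeping the structures of the saddle point and of the minima on both sides as B3LYP-D3(BJ)/def2-SVP gave them, the barrier in electronic energy above the minimum at the reactant end of the path in the gas phase is 81.5 kcal/mol at B3LYP-D3(BJ)/def2-SVP, 81.7 kcal/mol at B3LYP/def2-SVP, 78.0 kcal/mol at M06-2X/def2-TZVP and 77.5 kcal/mol at ωB97M-V/def2-TZVP.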